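Look at the reaction as drawn: `N#CC[N:3]=[N+:9]=[N-:8].Fc1cc(F)cc([C:6]#[CH:5])c1>>N#CC[n:3]1[n:9][n:8][cH:5][c:6]1-c1cc(F)cc(F)c1`. Which bonds have to be made, and which broken? You have to make two, N3-C6 and N8-C5, and the drawing marks no bond as broken outright. Now, which atoms are these? In `N#CC[N:3]=[N+:9]=[N-:8]` you have a chain of three nitrogens: N3 carries the methylene group with the cyano group on it, N9 is the central nitrogen with the positive formal charge, and N8 is the terminal nitrogen with the negative formal charge. In `[CH:5]#[C:6]c1cc(F)cc(F)c1` you have a carbon-carbon triple bond, C6-C5: C6 carries the ring with its two fluorines, and C5 is the terminal carbon, the one that bears the hydrogen. What do you get on the right? The drawing shows `N#CC[n:3]1[n:9][n:8][cH:5][c:6]1-c1cc(F)cc(F)c1`, which holds a new five-membered ring. Read that ring off the labels and you go round N3, N9, N8, C5 and C6. N9-N8, drawn double in the azide, stays in that ring between the same atoms, and so does C6-C5, drawn triple in the alkyne.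

As drawn, from left to right, this step is a 1,3-dipolar cycloaddition of an azide to an alkyne.

You will want to follow this along its path, and for that you need two conventions. The charges are IAO charges and the bond orders are of Wiberg's kind, in the IAO basis. Unless something else is named, barriers are counted from the complex of the two partners and given in electronic energy, in the gas phase, at B3LYP-D3(BJ)/def2-SVP. The path runs in one stage. Now take the pairs of atoms that have to join, N3 with C6 and N8 with C5, and read where they stand in the calculation: 25% of the way along the stretch of the path in which the bonds change, the electronic energy at B3LYP-D3(BJ)/def2-SVP in the gas phase lies 18.8 kcal/mol above the complex of the two partners; N3-C6 measures 2.28 Å (bond order 0.20), N8-C5 measures 2.16 Å (0.28). Where does the transition state lie? The transition state lies at 28% of the stretch of the path in which the bonds change. How far have the bond changes come at that transition state? Judged by how far the bond changes have come at the transition state, 22% on average (under 40% early, over 60% late), the transition state is early; the per cent of the stretch says where it lies on the way, which is another measure. And how high is the barrier? The calculation gives a barrier that comes to 18.9 kcal/mol above the complex of the two partners, in electronic energy at B3LYP-D3(BJ)/def2-SVP in the gas phase. Right beside it stands a barrier that comes to 23.0 kcal/mol above the complex of the two partners, in electronic energy at ωB97M-V/def2-TZVP//B3LYP-D3(BJ)/def2-SVP in the gas phase.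

Now go on along the path and look again at N3-C6 and N8-C5, the bonds you set out to make: 73% of the way along the stretch of the path in which the bonds change, the electronic energy at B3LYP-D3(BJ)/def2-SVP in the gas phase lies 18.7 kcal/mol below the complex of the two partners; N3-C6 measures 1.78 Å (bond order 0.81), N8-C5 measures 1.57 Å (1.02). The path goes on beyond the point at 73% of that stretch: the energy there is still 47.6 kcal/mol above the minimum at the product end of the path. The step as a whole comes with a -66.3 kcal/mol reaction energy between the minima at the two ends of the path, in electronic energy at B3LYP-D3(BJ)/def2-SVP in the gas phase.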